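Question: in the step `C[C:1](=O)[O:4]/[C:6](C)=[N:3]/c1cccc(C#N)c1>>C[C:1](=O)[N:3](c1cccc(C#N)c1)[C:6](C)=[O:4]`, which bonds change between which atoms, and what barrier does the step have?

As drawn, from left to right, this step is a Mumm rearrangement.

C1 is the carbon of an acetyl group: it carries a methyl group and a carbonyl oxygen, and its third partner is O4. O4 is bonded to two carbons, C1 and C6. C6 carries a second methyl group, a single bond to O4 and a double bond to N3. N3 has two partners in the reactant, C6 and a benzene ring. That ring bears a cyano group in the meta position relative to N3. The reacting atoms form an open chain in the reactant, in the sequence C1, O4, C6, N3, with O4 and C6 standing between C1 and N3.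

The step has one reactant and one product, and the two are isomers. No bond of the benzene ring or of the cyano group changes, and the two methyl groups stay on their carbons. No ring forms or opens in the step. One bond forms and one bond breaks: N3-C1 forms, and O4-C1 breaks. The two remaining changes concern atoms that stay bonded to each other: C6-O4 rises to a double bond, and C6-N3 drops to a single bond.

In the product, N3 bears three carbon substituents: the benzene ring, the acetyl group of C1, and C6. C6 is now the carbon of a second acetyl group, with O4 as its carbonyl oxygen.

Counted from the reactant at its lowest located minimum: electronic energies, gas phase, geometries from B3LYP-D3(BJ)/def2-SVP throughout.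

The barrier of this step: 17.8 kcal/mol at B3LYP-D3(BJ)/def2-SVP; 18.0 kcal/mol at B3LYP-D3(BJ)/def2-TZVP; the move, +0.2 kcal/mol.

The 96 steps of its class computed alike show -0.1 kcal/mol in the median for that change, eight of ten between -0.6 kcal/mol and +0.5 kcal/mol: this step lies inside that span.

A small median move, -0.1 kcal/mol: what counts on a next step of this class computed alike is the allowance, 0.6 kcal/mol around the barrier at B3LYP-D3(BJ)/def2-SVP with the median added: it held in eight of ten or more of these steps.

For this step the sum is 17.7 kcal/mol and the barrier at B3LYP-D3(BJ)/def2-TZVP 18.0 kcal/mol: 0.3 kcal/mol apart, within the allowance; without the median added the miss is 0.2 kcal/mol; this step is one of the 96 steps counted.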